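`c1ccc([N+:1](=[CH2:8])[O-:9])cc1.C[C:2]#[C:7]C=O`

How does the ring in this reaction get made, and how high is the barrier on the way?

Let us take it slowly, beginning with the ring itself. Five atoms matter here: O9, N1 and C8 come from one molecule, C2 and C7 from the other. Here is the reaction as drawn: `c1ccc([N+:1](=[CH2:8])[O-:9])cc1.C[C:2]#[C:7]C=O>>C[C:2]1=[C:7](C=O)[O:9][N:1](c2ccccc2)[CH2:8]1`. On the left, `[CH2:8]=[N+:1]([O-:9])c1ccccc1` has a phenyl ring on N1, which carries a formal positive charge, a double bond to the methylene carbon C8, and a single bond to O9, which carries a formal negative charge. Its partner `C[C:2]#[C:7]C=O` has a triple bond between C2 and C7, with a methyl group on C2 and an aldehyde group on C7. On the right, `C[C:2]1=[C:7](C=O)[O:9][N:1](c2ccccc2)[CH2:8]1` joins these atoms into a ring of five, running O9, N1, C8, C2, C7 and back to O9. Two bonds form, C8-C2 and O9-C7. C8-N1 drops to a single bond, and C2-C7, a triple bond on the left, stands as a double bond on the right. The step drawn here, read from left to right, is a 1,3-dipolar cycloaddition of a nitrone to an alkyne.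

Two conventions come in here. Here the level is B3LYP-D3(BJ)/def2-SVP in the gas phase, energies are told in electronic energy and a barrier is measured from the complex of the two partners, save where something else is named. By bond order is meant the Wiberg bond order in the IAO basis, by charge the IAO charge.

Now we can walk along the path from the reactant end. In the calculation, the pairs to watch are C8-C2 and O9-C7: at 3% of the stretch of the path in which the bonds change, the electronic energy at B3LYP-D3(BJ)/def2-SVP in the gas phase is 4.7 kcal/mol above the complex of the two partners, with C8-C2 at 2.53 Å (bond order 0.10), O9-C7 at 2.55 Å (0.05). Where does the transition state lie? The transition state is reached at 31% of the stretch of the path in which the bonds change. How far have the bond changes come by then? Judged by how far the bond changes have come at the transition state, 30% on average (under 40% early, over 60% late), the transition state is early; the per cent of the stretch says where it lies on the way, which is another measure. How high does it stand? The calculation finds a 10.5 kcal/mol barrier above the complex of the two partners, in electronic energy at B3LYP-D3(BJ)/def2-SVP in the gas phase. Beside it stands a 14.8 kcal/mol barrier above the complex of the two partners, in electronic energy at ωB97M-V/def2-TZVP//B3LYP-D3(BJ)/def2-SVP in the gas phase.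

Which of the two new bonds has come further at that saddle point? At the transition state, C8-C2 is further along than O9-C7. And do the two bonds change together, or one after the other? Along the path O9-C7 lags behind C8-C2. Along the path the bonds change in one stage. Where does each bond reach the midpoint of its change? C8-C2 reaches half of its change at 35% of the stretch of the path in which the bonds change, and O9-C7 reaches half of its change at 67% of that stretch.

Then turn to O9-C7 and C8-C2 once more: at 75% of the stretch of the path in which the bonds change, the electronic energy at B3LYP-D3(BJ)/def2-SVP in the gas phase is 6.8 kcal/mol below the complex of the two partners, with C8-C2 at 1.57 Å (bond order 0.90), O9-C7 at 1.83 Å (0.64). Note that the point at 75% of that stretch is not the path's end: its energy stands 37.7 kcal/mol above the minimum at the product end of the path. The step has a reaction energy that comes to -44.5 kcal/mol between the minima at the two ends of the path, in electronic energy at B3LYP-D3(BJ)/def2-SVP in the gas phase.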